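`FC(F)(F)[N+:9](=[O:4])[O-:2].C[CH:8]=[CH2:1]`

Notes to self, this cycloaddition step, starting with the ring. The reacting atoms are C1, C8, O2, N9 and O4, and at the transition state they form a ring of five atoms; the calculation classes the shape as exo. Three of these atoms, N9, O2 and O4, are the nitro group of `[O:4]=[N+:9]([O-:2])C(F)(F)F`, and the trifluoromethyl group sits on N9. The other two, C1 and C8, are the alkene carbons of `[CH2:1]=[CH:8]C`: C1 is the methylene end, and C8 carries the methyl group. The whole step, with labels, is `FC(F)(F)[N+:9](=[O:4])[O-:2].C[CH:8]=[CH2:1]>>C[C@@H:8]1[O:2][N:9](C(F)(F)F)[O:4][CH2:1]1`.

Now the product, `C[C@H:8]1[CH2:1][O:4][N:9](C(F)(F)F)[O:2]1`. Reading round its ring: C8 is bonded to O2, O2 to N9, N9 to O4, O4 to C1, and C1 back to C8. The methyl group stays on C8 and the trifluoromethyl group stays on N9, both outside the ring. N9 carries a formal positive charge and O2 a formal negative charge in the drawn nitro group, and the drawn product has neither.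

So what has to happen? Two bonds form, O4-C1 and O2-C8. C1-C8 drops to a single bond, and O4-N9 drops to a single bond. Each alkene carbon picks up one oxygen: C1 takes O4, and C8 takes O2. For tracking these bonds, note that the bond orders are of Wiberg's kind, in the IAO basis.

Open questions for the path. Where along it does the transition state lie? How high is the climb? Do the two new bonds change together, or one after the other?

Convention for everything below: unless something else is named, an energy here is an electronic energy at B3LYP-D3(BJ)/def2-SVP in the gas phase, and a barrier is counted from the complex of the two partners.

Walking from the reactant end, the thing to watch is the pair of gaps between the oxygens and the alkene carbons. Here is where they stand on the way up: at 51% of the stretch of the path in which the bonds change the electronic energy at B3LYP-D3(BJ)/def2-SVP in the gas phase is 20.0 kcal/mol above the complex of the two partners, with O4-C1 at 2.03 Å (bond order 0.38), O2-C8 at 2.05 Å (0.35).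

Next stop, the saddle point itself. The transition state lies at 55% of the stretch of the path in which the bonds change, and judged by how far the bond changes have come, the transition state is central. The climb to this point comes out as a barrier in electronic energy above the complex of the two partners at B3LYP-D3(BJ)/def2-SVP in the gas phase that comes to 20.2 kcal/mol. Right beside it stands a barrier in electronic energy above the complex of the two partners at ωB97M-V/def2-TZVP//B3LYP-D3(BJ)/def2-SVP in the gas phase that comes to 24.4 kcal/mol.

What about the shape of the whole route? The path has a single stage.

Now the two new bonds, side by side. Along the path O4-C1 and O2-C8 change together, and O4-C1 and O2-C8 are about equally far along at the transition state. Their midpoints are worth writing down as well: O4-C1 reaches half of its change at 57% of the stretch of the path in which the bonds change, and O2-C8 reaches half of its change at 59% of that stretch.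

The final stop is toward the product end, with the same two bonds to look at again and the energy to compare with the complex: at 97% of the stretch of the path in which the bonds change the electronic energy at B3LYP-D3(BJ)/def2-SVP in the gas phase is 5.8 kcal/mol below the complex of the two partners, with O4-C1 at 1.54 Å (bond order 0.89), O2-C8 at 1.58 Å (0.84).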